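`C/[N+:8]([O-:9])=[CH:1]/C1CC1.FC(F)C[C:6]#[CH:3]>>C[N:8]1[O:9][CH:3]=[C:6](CC(F)F)[C@H:1]1C1CC1`

`C/[N+:8]([O-:9])=[CH:1]/C1CC1.FC[C:6]#[CH:3]>>C[N:8]1[O:9][CH:3]=[C:6](CF)[C@@H:1]1C1CC1`

Taken from left to right as drawn, the one reaction is a 1,3-dipolar cycloaddition of a nitrone to an alkyne and so is the other.

The two reactions differ in one group: the methylene carbon attached to C6 of the alkyne carries a difluoromethyl group in the difluoromethyl member and a fluorine atom in the fluoro member. On the left-hand side of each reaction stand two molecules. One is the same nitrone in both: N8 carries a methyl group, a formal positive charge and O9, which has a formal negative charge, and a double bond joins N8 to C1, the carbon bearing the cyclopropyl ring. The other is a terminal alkyne, with C3 as its end carbon and a triple bond between C6 and C3. The right-hand side of each reaction holds one molecule, a five-membered ring of N8, O9, C3, C6 and C1, with the formal charges gone. Two bonds form, C1-C6 and O9-C3. C1-N8 drops to a single bond, and C6-C3 drops to a double bond. The changed group sits further off on both sides: one methylene carbon separates it from C6, which is a ring atom on the right-hand side.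

A difference of 1.0 kcal/mol or less is too close to call; above that, the lower reaction energy is the more negative or less positive one; both reaction energies are defined alike: the difference between the separate, relaxed molecules of the two sides, with the left-hand side subtracted; the structures of reactants and products were optimised once, in the gas phase, and both media use them; the level B3LYP-D3(BJ)/def2-SVP and electronic energy are common to the four reaction energies.

Taken in the gas phase, the reaction energy is -50.9 kcal/mol in the difluoromethyl member's case and -52.7 kcal/mol in the fluoro member's; the fluoro member's reaction energy is the lower of the two, by 1.8 kcal/mol.

In a conductor-like polarizable continuum model of toluene the reaction energy of the difluoromethyl member is -47.2 kcal/mol and that of the fluoro member -49.3 kcal/mol: a difference of 2.1 kcal/mol, and the fluoro member lies lower.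

Subtracting the difluoromethyl member's reaction energy from the fluoro member's gives the energy of a formal exchange: the fluoro member's reaction forwards, the difluoromethyl member's backwards.

As the medium changes, the difluoromethyl member's reaction energy shifts by +3.7 kcal/mol, the fluoro member's by +3.4 kcal/mol; with its sign, the difference is -1.8 kcal/mol before and -2.1 kcal/mol after the change, 0.3 kcal/mol apart.

From 307 reactions of this class 301 pairs were formed and counted: signs aside, the median is 2.9 kcal/mol for a reaction energy's shift and 0.2 kcal/mol for a difference's change, and 0.5 kcal/mol bounds the change in eight pairs out of ten; of 193 pairs with a lower member in the gas phase, that member is still the lower in the conductor-like model of toluene in 183, the other one in none, and the call is too close in 10; this pair is part of that count.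

On a further pair from this class, the difference in the gas phase is kept as the estimate in the conductor-like model of toluene, with 0.5 kcal/mol either way covering eight cases out of ten; the ranking is kept in 183 of 193 ranked pairs; for a single reaction energy the median shift is 2.9 kcal/mol, two times the difference's 0.2 kcal/mol or more; the accuracy of the continuum model is not what these counts test.

For this pair the rule is off by 0.3 kcal/mol, a miss within the 0.5 kcal/mol that covers eight pairs in ten; and the fluoro member keeps the lower reaction energy from the gas phase to the conductor-like model of toluene.

How often such an estimate holds was counted on some computed cases of the class; for further cases it may hold less often.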